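Look at which groups sit on the reacting atoms of `c1cc([C@H:1]2[CH:4]=[CH:6][CH2:8]2)co1>>c1cc(/[CH:1]=[CH:4]\[CH:6]=[CH2:8])co1`: a furan ring and one hydrogen on C1, and hydrogens alone on C4, C6 and C8. The step drawn here, read from left to right, is an electrocyclic ring opening of a cyclobutene.

What is the reactant, then? It is a four-membered carbon ring made of C1, C4, C6 and C8, with C4-C6 drawn as its one double bond. C1 is the stereocentre of the molecule: besides the furan ring and its hydrogen, it is bonded to its two ring neighbours, C4 and C8. C8 is a methylene group that links C1 to C6, and C4 and C6 each bear one hydrogen. And the furan ring? It is joined to C1 through a ring carbon that has no bond to the ring oxygen, and none of its own bonds stands among those that change.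

Which bonds do change? The single bond C1-C8 breaks, and with that the four-membered ring opens. C1-C4 rises to a double bond. C6-C8 rises to a double bond. C4-C6 drops to a single bond.

What is new in the product, `[CH2:8]=[CH:6]/[CH:4]=[CH:1]\c1ccoc1`? You now have an open chain of four carbons, and its two double bonds are linked through C4-C6. C1 has lost its stereocentre and bears the furan ring and one hydrogen on a double bond, drawn cis, with the furan ring and C6 on one side. C8 is now a methylene end.

On geometries from B3LYP-D3(BJ)/def2-SVP throughout: electronic energies in the gas phase, with barriers from the reactant at its lowest located minimum. +0.7 kcal/mol: by so much this step's barrier moves from M06-2X/def2-TZVP, 39.0 kcal/mol, to ωB97M-V/def2-TZVP, 39.7 kcal/mol. That move has a median of +0.3 kcal/mol in its class (208 steps computed alike) and runs from 0.0 kcal/mol to +0.9 kcal/mol in eight of ten: this step lies inside that span. Between M06-2X/def2-TZVP and ωB97M-V/def2-TZVP the class's median move is small, +0.3 kcal/mol: on a next step of this class computed alike it is the allowance that counts: 0.6 kcal/mol around the barrier at M06-2X/def2-TZVP with the median added, as in eight of ten or more of these steps. This step's own sum, 39.3 kcal/mol, misses its barrier at ωB97M-V/def2-TZVP by 0.4 kcal/mol: within the allowance.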